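First look, the forecaster's look: `C1CC1[C:4]#[N+:9][O-:7].COB(OC)[C:6]#[CH:1]>>COB(OC)[c:6]1[o:7][n:9][c:4](C2CC2)[cH:1]1`.

The step drawn here, read from left to right, is a 1,3-dipolar cycloaddition of a nitrile oxide to an alkyne. Partner A is `[O-:7][N+:9]#[C:4]C1CC1`, which bears C4, O7 and N9, and partner B is `[CH:1]#[C:6]B(OC)OC`, which bears C1 and C6.

I read the drawing atom by atom. C4 carries the cyclopropyl ring and is triple-bonded to N9. N9 is joined to O7, and O7 bears the formal negative charge. C1 is the terminal alkyne carbon, with its hydrogen. C6 is the other alkyne carbon and carries the boron with its two methoxy groups. Two bonds form: C4-C1 and O7-C6. A ring of five atoms closes, with the boron group on C6 and the cyclopropyl ring on C4.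

I follow the forecaster from here. The forecaster reasoned that the boron group would lower the empty orbital of the alkyne. It expected this to ease the barrier somewhat. The forecaster argued that the linear dipole would still have to bend. It reasoned that the triple bond would have to distort as well, and it concluded that a real barrier should remain. The forecaster reasoned that the carbon ends would have the larger orbital coefficients. It expected the oxygen end to lag, with a carbon-oxygen distance at the saddle point longer than the carbon-carbon one. It judged the step exothermic. It concluded that the transition state should come before the midpoint. I take these as the claims to test.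

Now the calculation. The path has a single stage. I go to the saddle point and take the carbon-carbon contact. The optimised structure has C4-C1 measuring 2.14 Å at the transition state. The forecast of 2.20 Å for C4-C1 is 0.06 Å longer than the calculated value and counts as a hit.

Next, the carbon-oxygen contact. Here I read O7-C6 measuring 2.51 Å. The forecast of 2.50 Å for O7-C6 is 0.01 Å shorter than the calculated value and counts as a hit. For scale, I set C4-C1 measuring 1.43 Å at the product end of the path beside O7-C6 measuring 1.36 Å.

I want a second measure of progress. Bond orders are Wiberg bond orders in the IAO basis and charges are IAO charges, at B3LYP-D3(BJ)/def2-SVP. On the forming bonds I get a bond order of 0.29 for C4-C1 at the transition state and a bond order of 0.15 for O7-C6. The bonds already present carry a bond order of 1.41 for N9-O7, a bond order of 2.10 for C4-N9 and a bond order of 2.59 for C1-C6. How far has each forming bond come? C4-C1 has made 23% of its change in bond order, and O7-C6 has made 13% of its change in bond order. The two forming bonds have made 18% of their change in bond order on average. The blind forecast that the transition state would be early holds: the saddle point is early.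

Next the energy. Here the level is PBE0-D3(BJ)/def2-TZVP//B3LYP-D3(BJ)/def2-SVP in the gas phase, energies are told in electronic energy and a barrier is measured from the complex of the two partners, save where something else is named. The overall balance comes to a reaction energy of -75.3 kcal/mol between the minima at the two ends of the path, in electronic energy at PBE0-D3(BJ)/def2-TZVP//B3LYP-D3(BJ)/def2-SVP in the gas phase. Reaching the saddle point costs each partner something: the electronic distortion energy of partner B at B3LYP-D3(BJ)/def2-SVP in the gas phase, 4.5 kcal/mol, is smaller than that of partner A, 15.5 kcal/mol. Against that stands an electronic interaction energy of -14.6 kcal/mol between the two distorted partners at the transition state at B3LYP-D3(BJ)/def2-SVP in the gas phase.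

One question remains. How high is the climb from the complex? With the saddle point and the minima on both sides kept as optimised at B3LYP-D3(BJ)/def2-SVP, the barrier in electronic energy above the complex of the two partners in the gas phase comes to 16.1 kcal/mol at B3LYP-D3(BJ)/def2-SVP, 14.3 kcal/mol at B3LYP/6-31G(d), 20.8 kcal/mol at M06-2X/def2-TZVP, 19.0 kcal/mol at ωB97X-D/6-311+G(d,p) and 14.7 kcal/mol at PBE0-D3(BJ)/def2-TZVP. The blind forecast of 14.5 kcal/mol for the barrier in electronic energy above the complex of the two partners at PBE0-D3(BJ)/def2-TZVP//B3LYP-D3(BJ)/def2-SVP in the gas phase lies 0.2 kcal/mol under the calculated value and counts as a hit.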